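The drawing to start from is `CC(=O)[C:3]#[N+:4][N-:5]C.c1ccc([C:8]#[CH:2])nc1>>CC(=O)[c:3]1[n:4][n:5](C)[c:8](-c2ccccn2)[cH:2]1`. An acetyl group sits on C3, a methyl group sits on N5, and a pyridine ring, joined through the carbon next to its nitrogen, sits on C8, while C2 carries a hydrogen.

The step drawn here, read from left to right, is a 1,3-dipolar cycloaddition of a nitrile imine to an alkyne.

Partner A is `C[N-:5][N+:4]#[C:3]C(C)=O`, which bears C3, N4 and N5, and partner B is `[CH:2]#[C:8]c1ccccn1`, which bears C2 and C8.

Two bonds form, C3-C2 and N5-C8, and they close a ring of five atoms; none is drawn as breaking. The labels fix the connections: C3 meets C2, the carbon with the hydrogen, and N5 meets C8, the carbon with the pyridine ring.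

What has to be known? First, how close these atoms stand at the saddle point. The optimised structure has C3-C2 at 2.25 Å and N5-C8 at 2.68 Å at the transition state. The product has a C3-C2 distance of 1.41 Å at the product end of the path and an N5-C8 distance of 1.38 Å.

What do those contacts amount to as bonding? The charges are IAO charges and the bond orders are of Wiberg's kind, in the IAO basis, at B3LYP-D3(BJ)/def2-SVP. The saddle point carries a bond order of 0.21 for C3-C2 at the transition state and a bond order of 0.10 for N5-C8. The neighbouring bonds stand at a bond order of 1.55 for N4-N5, a bond order of 1.97 for C3-N4 and a bond order of 2.64 for C2-C8.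

How far have the new bonds travelled? C3-C2 has covered 16% of the way to its product bond order, and N5-C8 has covered 8% of the way to its product bond order. Where, then, does this point lie on the path? This is an early transition state.

Do the two new bonds keep pace? Along the path N5-C8 lags behind C3-C2, with a synchronicity of 0.66 at the transition state. Is there an intermediate on the way? The path has a single stage.

Now the energy, and a convention is needed for it: unless something else is named, an energy here is an electronic energy at ωB97X-D/def2-TZVP on geometries from B3LYP-D3(BJ)/def2-SVP in the gas phase and a barrier is counted from the separated molecules. How high is the climb? The calculation gives a 6.7 kcal/mol barrier at ωB97X-D/def2-TZVP//B3LYP-D3(BJ)/def2-SVP in the gas phase, in electronic energy, above the separated molecules.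

What does it cost to bend each partner into shape? The electronic distortion energy of partner B at B3LYP-D3(BJ)/def2-SVP in the gas phase, 2.1 kcal/mol, is smaller than that of partner A, 10.8 kcal/mol. Against that cost stands an electronic interaction energy of -13.0 kcal/mol between the two distorted partners at the transition state at B3LYP-D3(BJ)/def2-SVP in the gas phase.

Which partner gives electrons? On the orbital side, the gap from the HOMO of partner B to the LUMO of partner A at B3LYP-D3(BJ)/def2-SVP, 5.3 eV, is larger than the gap from the HOMO of partner A to the LUMO of partner B at B3LYP-D3(BJ)/def2-SVP, 5.0 eV.

Where does the step end? The path arrives at a -117.4 kcal/mol reaction energy at ωB97X-D/def2-TZVP//B3LYP-D3(BJ)/def2-SVP in the gas phase, in electronic energy, between the separate, relaxed molecules of the two sides.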